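On seeing `C=[C:7](C)/[N:4]=[N:1]\[N:9](C)C`, the forecaster thought of a four-centre rearrangement that expels dinitrogen and moves the dimethylamino group onto the alkene carbon. The structures as drawn fix the bookkeeping. C7 carries a methyl group and a terminal methylene group and is joined to N4. N4 is doubly bonded to N1. N1 is joined to N9, which bears two methyl groups. In the products, `C=[C:7](C)[N:9](C)C` and `[N:4]#[N:1]`, the nitrogen pair has left. C7-N4 breaks, N9-N1 breaks, and N9-C7 forms.

The forecaster reasoned that C7 and N9 already lie on the same side of the nitrogen-nitrogen double bond, so that the four atoms could close up without any prior isomerisation. It reasoned that a shift through four centres should be electronically costly, and that the driving force of releasing dinitrogen would offset the cost only in part. The forecaster argued that the lone pair on the migrating amino nitrogen could donate toward C7 as that carbon empties. The forecaster thought that the neighbouring double bond and methyl group could help C7 to carry positive charge, but it was mistaken about the double bond: C7 is itself an alkene carbon, and the empty orbital of a vinyl cation does not overlap with the π bond. Both effects were expected to ease the climb, yet two partly broken bonds to nitrogen would still demand a great deal of energy. On the geometry, the forecaster reasoned that the stability of the departing dinitrogen should leave its bonds loosened at the saddle point, while the new carbon-nitrogen bond would still be long. The forecaster pictured one bond partly made and another partly broken to a like degree, and it concluded that the transition state should be central.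

The geometry of the optimised saddle point comes first. The reacting atoms form a ring of four atoms there. For the new bond, the calculation finds an N9-C7 distance of 2.07 Å at the transition state, against an N9-C7 distance of 1.39 Å at the product end of the path. On this distance, the blind forecast of 2.05 Å for N9-C7 at the transition state is 0.02 Å shorter than the calculated value and counts as a hit. The bond between the amino nitrogen and the departing pair starts from an N9-N1 distance of 1.36 Å at the reactant end of the path, and the saddle point has an N9-N1 distance of 1.93 Å at the transition state. The forecast of 1.80 Å for N9-N1 is 0.13 Å shorter than the calculated value and counts as a hit. For the remaining bond of the ring, the optimised structures show a C7-N4 distance of 1.42 Å at the reactant end of the path and a C7-N4 distance of 1.78 Å at the transition state.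

How far has each bond come at this point? A convention is needed for that question: the bond orders are of Wiberg's kind, in the IAO basis and the charges are IAO charges, at B3LYP-D3(BJ)/def2-SVP. By this count, N9-C7 stands at 41% of its change in bond order at the transition state, and C7-N4 stands at 48% of its change in bond order. For the third bond, N9-N1 stands at 57% of its change in bond order. The nitrogen pair itself appears as N1-N4 with a bond order of 2.39. Over the ring, on average the three forming and breaking bonds stand at 49% of their change in bond order. As to the place of the saddle point along the path, the blind forecast that the transition state would be central holds: the transition state is central.

The charges can be followed atom by atom. The carbon terminus goes from C7 with a charge of 0.09 e at the reactant end of the path to C7 with a charge of 0.16 e at the transition state. The migrating nitrogen goes from N9 with a charge of -0.09 e at the reactant end of the path to N9 with a charge of -0.20 e at the transition state.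

There remain the energies, and their convention is stated once: the level is M06-2X/def2-TZVP//B3LYP-D3(BJ)/def2-SVP in the gas phase and the energies are given in electronic energy, unless something else is named; a barrier is counted from the minimum at the reactant end of the path. Across the whole step the calculation yields a reaction energy in electronic energy between the minima at the two ends of the path at M06-2X/def2-TZVP//B3LYP-D3(BJ)/def2-SVP in the gas phase that comes to -70.5 kcal/mol. The height of the saddle point was evaluated with three functionals on one set of geometries. One of them gives a 49.4 kcal/mol barrier in electronic energy above the minimum at the reactant end of the path at B3LYP-D3(BJ)/def2-SVP in the gas phase. A second gives a 50.4 kcal/mol barrier in electronic energy above the minimum at the reactant end of the path at ωB97M-V/def2-TZVP//B3LYP-D3(BJ)/def2-SVP in the gas phase. The third returns a 51.8 kcal/mol barrier in electronic energy above the minimum at the reactant end of the path at M06-2X/def2-TZVP//B3LYP-D3(BJ)/def2-SVP in the gas phase. Set against that figure, the blind forecast of 38.0 kcal/mol for the barrier in electronic energy above the minimum at the reactant end of the path at M06-2X/def2-TZVP//B3LYP-D3(BJ)/def2-SVP in the gas phase lies 13.8 kcal/mol under the calculated value.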